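`Cl[C:9]([CH:1]=[CH2:7])=[CH2:6].O=C1C=C(F)C(=O)[CH:4]=[CH:8]1`

Six atoms carry the whole change at the saddle point: C7, C1, C9 and C6 of the diene `Cl[C:9]([CH:1]=[CH2:7])=[CH2:6]`, and C4 and C8 of the quinone `O=C1C=C(F)C(=O)[CH:4]=[CH:8]1`. The reacting atoms form a ring of six there, and the approach is endo. Reading the drawn structures: C7-C8 forms and C6-C4 forms. C1-C9 rises to a double bond. C7-C1 drops to a single bond, C9-C6 drops to a single bond, and C8-C4 drops to a single bond. The chlorine stays on C9, and the fluorine sits on the other carbon-carbon double bond of the quinone, which takes no part. The product is `O=C1C(F)=CC(=O)[C@@H]2CC=C(Cl)C[C@H]12`.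

What has to be settled before any height is quoted? A barrier is a barrier at some level and from some zero. Here energies are given in electronic energy at B3LYP-D3(BJ)/def2-SVP in the gas phase, unless something else is named, and a barrier is counted from the separated molecules. The saddle point and the minima on both sides were optimised at B3LYP-D3(BJ)/def2-SVP; every other level is a single point on those structures.

How high is the climb at the geometry's own level? The calculation finds a barrier in electronic energy above the separated molecules at B3LYP-D3(BJ)/def2-SVP in the gas phase that comes to 6.4 kcal/mol. What is released on the way to the product? The same structures yield a -44.4 kcal/mol reaction energy in electronic energy between the separate, relaxed molecules of the two sides at B3LYP-D3(BJ)/def2-SVP in the gas phase.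

What does the other basis set with the same functional say? The single points show a barrier in electronic energy above the separated molecules at B3LYP-D3(BJ)/6-31G(d)//B3LYP-D3(BJ)/def2-SVP in the gas phase that comes to 6.2 kcal/mol. Against the geometry's own level, going from B3LYP-D3(BJ)/def2-SVP to B3LYP-D3(BJ)/6-31G(d)//B3LYP-D3(BJ)/def2-SVP, in electronic energy in the gas phase, moves the barrier, counted from the separated molecules, by 0.2 kcal/mol, which counts as about the same.

Next in line is ωB97X-D/def2-SVP. For the climb it has a barrier in electronic energy above the separated molecules at ωB97X-D/def2-SVP//B3LYP-D3(BJ)/def2-SVP in the gas phase that comes to 11.0 kcal/mol, and going from B3LYP-D3(BJ)/def2-SVP to ωB97X-D/def2-SVP//B3LYP-D3(BJ)/def2-SVP, in electronic energy in the gas phase, raises the barrier, counted from the separated molecules, by 4.6 kcal/mol. The reaction comes out with a -53.2 kcal/mol reaction energy in electronic energy between the separate, relaxed molecules of the two sides at ωB97X-D/def2-SVP//B3LYP-D3(BJ)/def2-SVP in the gas phase.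

Two levels remain, which share a functional. One of them returns a barrier in electronic energy above the separated molecules at M06-2X/6-311+G(d,p)//B3LYP-D3(BJ)/def2-SVP in the gas phase that comes to 10.3 kcal/mol. As for the shift, going from B3LYP-D3(BJ)/def2-SVP to M06-2X/6-311+G(d,p)//B3LYP-D3(BJ)/def2-SVP, in electronic energy in the gas phase, raises the barrier, counted from the separated molecules, by 3.8 kcal/mol. The remaining one puts the step at a barrier in electronic energy above the separated molecules at M06-2X/def2-TZVP//B3LYP-D3(BJ)/def2-SVP in the gas phase that comes to 12.8 kcal/mol. Set beside the starting level, going from B3LYP-D3(BJ)/def2-SVP to M06-2X/def2-TZVP//B3LYP-D3(BJ)/def2-SVP, in electronic energy in the gas phase, raises the barrier, counted from the separated molecules, by 6.3 kcal/mol. Outside that comparison, ωB97M-V/def2-TZVP, which benchmarks usually find more accurate, gives this step a barrier of 13.4 kcal/mol and a reaction energy of -45.9 kcal/mol on the same geometries.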